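We put the step on the board: `C[c:7]1[n:1][n:9](-c2c(F)c(F)c(F)c(F)c2F)[c:3](=O)[o:4]1>>C[C:7]#[N+:1][N-:9]c1c(F)c(F)c(F)c(F)c1F.O=[C:3]=[O:4]`. As drawn, from left to right, this step is a loss of carbon dioxide from a 1,3,4-oxadiazol-2(3H)-one to a nitrile imine. The forecaster pictured a single motion in which both ring bonds would break unequally and the remaining three ring atoms would collapse into a linear chain.

Let us read the drawing with that thought in mind. The reactant holds a five-membered ring. Going round it we pass C7, N1, N9, C3 and O4. C7 carries a methyl group, N9 carries a pentafluorophenyl ring, and C3 carries a carbonyl oxygen. The drawing has C7-O4 and N9-C3 breaking, and C3 departs with O4 as carbon dioxide.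

The forecaster reasoned that N9-C3 was part of an amide-like unit, and that this bond should be the stronger and the more reluctant one. It thought that C7-O4 was an ordinary ester-type bond. It expected the cleavage of that bond to be assisted as C7 slid toward triple-bond character with N1. The forecaster concluded that C7-O4 should be clearly more broken at the transition state than N9-C3, which should be stretched only moderately. The forecaster argued that turning this ring into a reactive dipole and carbon dioxide would be electronically costly. It reasoned that the pentafluorophenyl ring on N9 could spread the negative charge gathering there, and that this should lower the barrier somewhat. It concluded that the stretching needed in both bonds should make the transition state central.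

Now we turn to the calculation. What follows is electronic energy at ωB97M-V/def2-TZVP on geometries from B3LYP-D3(BJ)/def2-SVP in the gas phase wherever nothing else is named, with each barrier counted from the minimum at the reactant end of the path. We take the carbon-oxygen bond of the ring, where the optimised structures have a C7-O4 distance of 1.36 Å at the reactant end of the path and a C7-O4 distance of 2.28 Å at the transition state. On this bond, the forecast of 2.05 Å for C7-O4 came out 0.23 Å too short. Next on the board comes N9-C3, with an N9-C3 distance of 1.39 Å at the reactant end of the path and an N9-C3 distance of 1.76 Å at the transition state. The forecast of 1.78 Å for N9-C3 came out 0.02 Å too long, which counts as a hit.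

How far has each bond come? By bond order is meant the Wiberg bond order in the IAO basis, by charge the IAO charge, at B3LYP-D3(BJ)/def2-SVP. The saddle point has a C7-O4 bond order of 0.16 at the transition state and an N9-C3 bond order of 0.51. In terms of progress, C7-O4 stands at 84% of its change in bond order, and N9-C3 stands at 54% of its change in bond order. The two breaking bonds have made 69% of their change in bond order on average, and we note a synchronicity of 0.78 at the transition state. C7-O4 is further along than N9-C3 at the transition state. Two further bonds belong on the board, and the calculation has a C7-N1 bond order of 2.25 at the transition state and a C3-O4 bond order of 1.59. At the ring oxygen we set a charge of -0.30 e on O4 at the reactant end of the path beside a charge of -0.48 e on O4 at the transition state. For the look of this saddle point, the blind forecast that the transition state would be central does not hold: this is a late transition state.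

That leaves the energy of the climb. For the whole step the calculation has a reaction energy of 39.8 kcal/mol in electronic energy between the minima at the two ends of the path at ωB97M-V/def2-TZVP//B3LYP-D3(BJ)/def2-SVP in the gas phase. Now we write the heights of the saddle point one under the other. The barrier in electronic energy above the minimum at the reactant end of the path in the gas phase, always with the saddle point and the minima on both sides as optimised at B3LYP-D3(BJ)/def2-SVP, comes to 50.9 kcal/mol at B3LYP-D3(BJ)/def2-SVP, 51.8 kcal/mol at B3LYP/6-31G(d), 48.3 kcal/mol at B3LYP-D3(BJ)/def2-TZVP, 55.7 kcal/mol at PBE0-D3(BJ)/def2-TZVP and 56.4 kcal/mol at ωB97M-V/def2-TZVP. The blind forecast of 38.0 kcal/mol for the barrier in electronic energy above the minimum at the reactant end of the path at ωB97M-V/def2-TZVP//B3LYP-D3(BJ)/def2-SVP in the gas phase came out 18.4 kcal/mol too low.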